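I read the drawing: `O=C1CC[N+:1](=[CH2:8])[N-:4]1.C[C:3](CC(F)F)=[O:2]>>C[C@:3]1(CC(F)F)[CH2:8][N:1]2CCC(=O)[N:4]2[O:2]1`. One molecule is drawn with a ring of five atoms. C8 is a methylene end, double-bonded to N1. N1 carries the plus charge. N4 carries the minus charge, is bonded to N1, and has a carbonyl group as its other ring neighbour. On the other molecule, C3 is a ketone carbon. It bears a methyl group and a difluoroethyl group, and O2 is double-bonded to it. Partner A is `[CH2:8]=[N+:1]1CCC(=O)[N-:4]1`, which bears N1, N4 and C8, and partner B is `C[C:3](=[O:2])CC(F)F`, which bears O2 and C3. As drawn, from left to right, this step is a 1,3-dipolar cycloaddition of an azomethine imine to a carbonyl group. This way round is one of two ways in which these two partners could add; calculation alone does not settle which way such partners take in an experiment.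

Now I list the bond changes. Two bonds form: C8-C3 and N4-O2. C8-N1 drops to a single bond. C3-O2 drops to a single bond. The product is drawn with two five-membered rings.

That leaves me four questions. Do both new bonds arrive in one stage, or does an intermediate sit between them? Which one moves first? Which partner gives up electrons? How high is the barrier?

I go straight to the transition state, which is exo. The optimised structure has C8-C3 at 1.77 Å and N4-O2 at 2.15 Å at the transition state. I set that beside the other end of the path, with a C8-C3 distance of 1.58 Å at the product end of the path and an N4-O2 distance of 1.50 Å.

Distances alone leave me short of a measure of progress, so I fix my terms: the charges are IAO charges and the bond orders are of Wiberg's kind, in the IAO basis. How far has each new bond come? C8-C3 stands at 73% of its change in bond order at the transition state, and N4-O2 stands at 34% of its change in bond order. I take the mean next: on average the two forming bonds stand at 54% of their change in bond order. Where does that place the saddle point on the path? This is a central transition state.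

And the two double bonds of the drawing? In the calculation I find a C8-N1 bond order of 1.12 at the transition state and a C3-O2 bond order of 1.28.

Now the sequence. Along the path C8-C3 changes before N4-O2. Is there a break in the path? Along the path the bonds change in one stage. That settles my first two questions.

Next, the electrons. Partner A has given up 0.32 e of charge at the transition state, and partner B has taken up 0.32 e of charge at the transition state. That settles the third.

Energies come last, and I fix the convention for them here: energies are given in electronic energy at B3LYP-D3(BJ)/def2-SVP in the gas phase and a barrier is counted from the separated molecules, unless something else is named. What does it cost to bend each partner into shape? The electronic distortion energy of partner A at B3LYP-D3(BJ)/def2-SVP in the gas phase, 28.0 kcal/mol, is smaller than that of partner B, 31.8 kcal/mol. How high is the climb once the attraction between the bent partners counts? The 28.0 kcal/mol of electronic energy to distort partner A, the 31.8 kcal/mol of electronic energy to distort partner B and the electronic interaction energy of -40.9 kcal/mol between them add up to the barrier of 18.9 kcal/mol in electronic energy above the separated molecules at B3LYP-D3(BJ)/def2-SVP in the gas phase.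

One thing remains: where does the step end? It ends at a reaction energy of 9.3 kcal/mol at B3LYP-D3(BJ)/def2-SVP in the gas phase, in electronic energy, between the separate, relaxed molecules of the two sides.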